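Read off the drawing, the step `CC[S+:4]([CH2:5][CH3:7])[CH-:3]C(C)C>>[CH2:7]=[CH2:5].CC[S:4][CH2:3]C(C)C` places an isopropyl group on C3, a carbon with a formal negative charge bound to S4, a sulfur with a formal positive charge. S4 also bears two ethyl groups. In one of them C5 is bound to S4, and C7 is the terminal carbon that holds H7. The other ethyl group stands on S4 with none of its own bonds changing. H7-C3 forms, H7-C7 breaks and C5-S4 breaks, and C7-C5 rises to a double bond.

As drawn, from left to right, this step is an alpha',beta elimination of a free sulfonium ylide over five centres, the ylide carbon taking the beta hydrogen, giving an alkene and a sulfide.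

The forecaster pictured C3, S4, C5, C7 and H7 in one cyclic arrangement that could carry the hydrogen transfer and the bond cleavage in one motion. The forecaster judged the net effect of the isopropyl group on the barrier to be small. Unsubstituted ethylene should offer no extra stabilization to the forming double bond, and that should keep the barrier from being low. The forecaster expected a moderate barrier. The forecaster argued that the step should be clearly downhill, with a new carbon-hydrogen bond and a carbon-carbon pi bond gained at the cost of a relatively weak carbon-sulfur bond and one carbon-hydrogen bond.

The setting, unless another is named: electronic energy, ωB97M-V/def2-TZVP//B3LYP-D3(BJ)/def2-SVP, the gas phase, with a barrier measured from the reactant at its lowest located minimum. For the saddle point of this step, the calculation arrives at a barrier of 19.1 kcal/mol at ωB97M-V/def2-TZVP//B3LYP-D3(BJ)/def2-SVP in the gas phase, in electronic energy, above the reactant at its lowest located minimum. The blind forecast of 22.0 kcal/mol for the barrier in electronic energy above the reactant at its lowest located minimum at ωB97M-V/def2-TZVP//B3LYP-D3(BJ)/def2-SVP in the gas phase was 2.9 kcal/mol too high.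

That figure is one of several for the same saddle point. With zero-point energy included, the computed value is a barrier of 17.1 kcal/mol at ωB97M-V/def2-TZVP//B3LYP-D3(BJ)/def2-SVP in the gas phase, in electronic energy with zero-point energy, above the reactant at its lowest located minimum. Enthalpy brings a barrier of 16.6 kcal/mol at ωB97M-V/def2-TZVP//B3LYP-D3(BJ)/def2-SVP in the gas phase, in enthalpy, above the reactant at its lowest located minimum. Free energy gives a barrier of 18.1 kcal/mol at ωB97M-V/def2-TZVP//B3LYP-D3(BJ)/def2-SVP in the gas phase, in free energy (harmonic, 1 atm), above the reactant at its lowest located minimum. The Grimme treatment of the low modes yields a barrier of 17.7 kcal/mol at ωB97M-V/def2-TZVP//B3LYP-D3(BJ)/def2-SVP in the gas phase, in free energy (low modes after Grimme, 1 atm), above the reactant at its lowest located minimum. The standard state is the reference concentration of each dissolved species to which a free energy is referred. The molar standard state gives a barrier of 18.1 kcal/mol at ωB97M-V/def2-TZVP//B3LYP-D3(BJ)/def2-SVP in the gas phase, in free energy (harmonic, 1 M), above the reactant at its lowest located minimum. With the Grimme low modes, that standard state gives a barrier of 17.7 kcal/mol at ωB97M-V/def2-TZVP//B3LYP-D3(BJ)/def2-SVP in the gas phase, in free energy (low modes after Grimme, 1 M), above the reactant at its lowest located minimum.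

The geometries can also stay fixed while the level of the energy changes. The barrier in electronic energy above the reactant at its lowest located minimum in the gas phase, always with the saddle point and the minima on both sides as optimised at B3LYP-D3(BJ)/def2-SVP, comes to 10.1 kcal/mol at B3LYP-D3(BJ)/def2-SVP, 11.2 kcal/mol at B3LYP-D3(BJ)/6-31G(d), 13.8 kcal/mol at B3LYP-D3(BJ)/def2-TZVP, 18.5 kcal/mol at ωB97X-D/def2-TZVP and 19.1 kcal/mol at ωB97M-V/def2-TZVP. Each of these can be set against the level that produced the geometries. With the functional kept, in electronic energy in the gas phase, the change from B3LYP-D3(BJ)/def2-SVP to B3LYP-D3(BJ)/6-31G(d)//B3LYP-D3(BJ)/def2-SVP raises the barrier, counted from the reactant at its lowest located minimum, by 1.1 kcal/mol. In electronic energy in the gas phase, the change from B3LYP-D3(BJ)/def2-SVP to B3LYP-D3(BJ)/def2-TZVP//B3LYP-D3(BJ)/def2-SVP raises the barrier, counted from the reactant at its lowest located minimum, by 3.7 kcal/mol. Turning to another functional, in electronic energy in the gas phase, the change from B3LYP-D3(BJ)/def2-SVP to ωB97X-D/def2-TZVP//B3LYP-D3(BJ)/def2-SVP raises the barrier, counted from the reactant at its lowest located minimum, by 8.4 kcal/mol.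

The step leads on to its products. The path ends with a reaction energy of -30.7 kcal/mol at ωB97M-V/def2-TZVP//B3LYP-D3(BJ)/def2-SVP in the gas phase, in electronic energy, between the minima at the two ends of the path. The geometry's own level has a reaction energy of -32.8 kcal/mol at B3LYP-D3(BJ)/def2-SVP in the gas phase, in electronic energy, between the minima at the two ends of the path. The separated species show a reaction energy of -27.3 kcal/mol at ωB97M-V/def2-TZVP//B3LYP-D3(BJ)/def2-SVP in the gas phase, in electronic energy, between the separate, relaxed molecules of the two sides. The blind forecast of -22.0 kcal/mol for the reaction energy in electronic energy between the separate, relaxed molecules of the two sides at ωB97M-V/def2-TZVP//B3LYP-D3(BJ)/def2-SVP in the gas phase was 5.3 kcal/mol too high.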